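`C=[CH:1][O:8][NH:5][C:9](C)=O`

Three atoms make up the ring in which everything happens at the saddle point: C1, O8 and N5. In the starting material `C=[CH:1][O:8][NH:5][C:9](C)=O` the vinyl carbon C1 hangs on the oxygen O8, and O8 is tied to the amide nitrogen N5, which also carries a hydrogen and the acetyl carbon C9. In the product `C=[CH:1][N@@H+:5]([O-:8])[C:9](C)=O` the vinyl group has moved one atom over. The bond C1-O8 breaks and the bond N5-C1 forms, while O8 stays attached to N5 throughout. As drawn, nitrogen ends up with four substituents and a positive formal charge, and oxygen is left with a single neighbour and a negative formal charge. So a neutral compound turns into a species with separated formal charges, by way of a three-membered ring of reacting atoms.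

For a chemist thinking about whether such a shift is within reach, the question is plain: how high is the climb to that saddle point? And a second one goes with it: how much does the answer move when the same structures are evaluated by another method? The geometries of the saddle point and of the minima on either side of it were optimised once, and the other levels were then applied to them. A word on conventions comes before any energy: the level is B3LYP-D3(BJ)/def2-SVP in the gas phase and the energies are given in electronic energy, unless something else is named; a barrier is counted from the minimum at the reactant end of the path.

For the barrier itself, the calculation gives one value per level: on the geometries optimised at B3LYP-D3(BJ)/def2-SVP, the saddle point's and those of the minima on both sides, the barrier in electronic energy above the minimum at the reactant end of the path in the gas phase comes to 63.6 kcal/mol at B3LYP-D3(BJ)/def2-SVP, 64.2 kcal/mol at B3LYP/def2-SVP and 61.9 kcal/mol at ωB97M-V/def2-TZVP.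

What does the journey cost from end to end? With the geometry's own method the calculation gives a reaction energy of 34.3 kcal/mol in electronic energy between the minima at the two ends of the path at B3LYP-D3(BJ)/def2-SVP in the gas phase. When the dispersion term is left out, the result is a reaction energy of 35.7 kcal/mol in electronic energy between the minima at the two ends of the path at B3LYP/def2-SVP//B3LYP-D3(BJ)/def2-SVP in the gas phase. The third method gives a reaction energy of 29.9 kcal/mol in electronic energy between the minima at the two ends of the path at ωB97M-V/def2-TZVP//B3LYP-D3(BJ)/def2-SVP in the gas phase.

Now the shifts in the barrier against the geometry's own level, in that same order. As the calculation has it, at B3LYP-D3(BJ)/def2-SVP, in electronic energy, the D3(BJ) dispersion term moves the barrier, counted from the minimum at the reactant end of the path, by 0.6 kcal/mol, which counts as about the same. For the remaining level, the calculation finds that going from B3LYP-D3(BJ)/def2-SVP to ωB97M-V/def2-TZVP//B3LYP-D3(BJ)/def2-SVP, in electronic energy in the gas phase, lowers the barrier, counted from the minimum at the reactant end of the path, by 1.7 kcal/mol.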